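In `c1cncc(S[C:4]([O:6][CH2:9][CH:5]=[CH2:1])=[S:7])c1>>c1cncc(S[C:4](=[O:6])[S:7][CH2:1][CH:5]=[CH2:9])c1`, the bond S7-C1 has to be made and the bond O6-C9 has to be broken. As drawn, from left to right, this step is a concerted [3,3] rearrangement of an O-allylic thiono compound to the S-allylic thiolo compound. The reactant, `[CH2:1]=[CH:5][CH2:9][O:6][C:4](=[S:7])Sc1cccnc1`, has at C4 a carbon that carries three heteroatoms: a doubly bonded sulfur, S7; a singly bonded oxygen, O6; and an unlabelled sulfur that joins C4 to a pyridine ring, at a ring carbon separated from the nitrogen by one ring carbon. O6 carries the allyl chain: C9 is a methylene carbon, C5 bears one hydrogen, and C1 is the terminal methylene carbon, joined to C5 by a double bond. The six atoms S7, C4, O6, C9, C5 and C1 are the reacting atoms; at the saddle point they form a ring and lie roughly as in the boat form of cyclohexane. C4-O6 rises to a double bond and S7-C4 drops to a single bond. C5-C1 drops to a single bond and C9-C5 rises to a double bond. What is new in the product, `[CH2:9]=[CH:5][CH2:1][S:7][C:4](=[O:6])Sc1cccnc1`, is a carbonyl group at C4 flanked by two sulfurs, and an allyl chain bound to S7 through C1, with C9 as its terminal methylene carbon. Measured from the reactant at its lowest located minimum, the two barriers share one level, B3LYP-D3(BJ)/def2-SVP, which also gave geometries and harmonic frequencies; the gas counts as ideal, 1 atm, 298.15 K; in this class one molecule passes through the saddle point. From electronic to Gibbs free energy a barrier adds three changes: zero-point energy, thermal enthalpy, and entropy times minus the temperature. A correction of -1.0 kcal/mol leads from this step's barrier of 25.0 kcal/mol in electronic energy to 24.0 kcal/mol in free energy. 236 steps counted for the class: a median correction of -0.9 kcal/mol, four in five between -1.6 kcal/mol and -0.1 kcal/mol; this step's correction lies inside that range. Taking 0.9 kcal/mol off the electronic barrier of each of these steps gave the one in free energy to within 0.8 kcal/mol in at least four cases in five: the margin to keep. On this step the rule predicts 24.1 kcal/mol, the calculation finds 24.0 kcal/mol, 0.1 kcal/mol away, inside the margin.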